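A: On seeing `c1cc(ccc1-c1cc(C(NCCC)=O)[c:6](nc1-c1c(Cl)cc(Cl)cc1)[Cl:5])Cl.c1c[n-:2]cc1>>c1c(Cl)cc(c(c1)-c1c(cc([c:6](n1)-[n:2]1cccc1)C(=O)NCCC)-c1ccc(Cl)cc1)Cl.[Cl-:5]`, the forecaster thought at once of the ring carbon C6. The drawing shows an attack of an anionic nucleophile on a halogen-bearing aromatic carbon.

B: What stands around that carbon?

A: As drawn, C6 bears Cl5, it is bonded to the ring nitrogen, and its other ring neighbour carries the amide group. N2 of the pyrrolide bears the negative charge. C6-N2 forms and C6-Cl5 breaks, and chloride is the second product.

B: What did the forecaster make of those neighbours?

A: The forecaster reasoned that C6 was strongly activated. It expected the ring nitrogen and the amide carbonyl to help take up negative charge, with the two aryl rings adding an inductive pull.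

B: How did it get from there to a barrier?

A: The forecaster argued that the reference state would matter. The anion should bind tightly to the amide group in the reactant pair, and that binding should be partly given up when N2 swings over to C6. The forecaster judged that this cost would raise the barrier.

B: What did it picture at the transition state?

A: The forecaster pictured a fairly central transition state from the moderate driving force and from taking the nucleophile to be weak, a premise that is probably mistaken, since pyrrolide is generally a good nucleophile. It expected C6-N2 to be well longer than in the product, and it expected C6-Cl5 to be clearly stretched from the reactant.

B: How high is the climb in the calculation?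

A: The neural network potential OrbMol v2 produced both energies and geometries. Values are gas-phase electronic energy, counted from the complex of the two partners, where nothing else is named. The step has a barrier of 17.3 kcal/mol. The blind guess of 15.0 kcal/mol for the barrier proved 2.3 kcal/mol too low. The path was followed from a single starting conformer.

B: And the whole step?

A: The calculation shows a reaction energy that comes to -34.5 kcal/mol between the two end minima, the products lying together as one complex.

B: How is the charge shared out at the transition state?

A: Wiberg bond orders and charges were taken from GFN2-xTB. Between the two molecules, the substrate has taken up charge at the transition state, and the pyrrolide has given up charge at the saddle point.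

B: What do the bond orders say?

A: The two changing bonds come out as C6-N2 with a bond order of 0.43 at the saddle and C6-Cl5 with a bond order of 0.90.

B: And the lengths of C6-N2?

A: The computation gives C6-N2 at 1.42 Å at the product end and C6-N2 measuring 1.95 Å at the transition state. The forecast of 1.90 Å for C6-N2 lay 0.05 Å too short.

B: And C6-Cl5?

A: The optimised structures carry C6-Cl5 measuring 1.74 Å in the path's first minimum and C6-Cl5 measuring 1.79 Å in the transition state. The guess of 2.05 Å for C6-Cl5 lay 0.26 Å too long. The potential approximates ωB97M-V in def2-TZVPD. The energy of the saddle point was lowered by three tenths of a kcal/mol, to agree with DFT on steps of this kind.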